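Exam question: in the step `Fc1ccc([C:2]2=[CH:8][C@@H:6]([SiH3:4])[CH:9]=[CH:5]2)cc1>>Fc1ccc([C:2]2=[CH:5][C@H:9]([SiH3:4])[CH:6]=[CH:8]2)cc1`, which bonds change between which atoms, and what is the barrier of this step in two kinds of calculation?

On the reacting carbon C6 of the reactant sit the silyl group, bound through Si4, and one hydrogen. Next to C6 stand C8 and C9, each bearing one hydrogen, and each is part of a carbon-carbon double bond: C8 to C2, and C9 to C5. C2 bears the para-fluorophenyl group and C5 bears one hydrogen. The step drawn here, read from left to right, is a [1,5]-sigmatropic shift of a silyl group around a cyclopentadiene ring.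

The five carbons C2, C5, C6, C8 and C9 make up the ring of the reactant, a cyclopentadiene in which C6 is the one saturated carbon. One ring carbon, C8, lies between C2 and C6. C6 and C9 are neighbours in the ring, so the silyl group ends up on the adjacent carbon: Si4-C6 breaks and Si4-C9 forms in the same step. Si4 keeps its three hydrogens. In the ring, C6-C8 rises to a double bond and C5-C2 rises to a double bond; C9-C5 drops to a single bond and C2-C8 drops to a single bond.

The product `Fc1ccc([C:2]2=[CH:5][C@H:9]([SiH3:4])[CH:6]=[CH:8]2)cc1` is again a cyclopentadiene. Its saturated carbon is now C9, bearing the silyl group and one hydrogen, and C2, which carries the para-fluorophenyl group, is now doubly bonded to C5. The one ring carbon between C2 and the silyl carbon is now C5.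

Geometries from B3LYP-D3(BJ)/def2-SVP; on them electronic energies in the gas phase, barriers from the reactant at its lowest located minimum. 14.4 kcal/mol at B3LYP-D3(BJ)/def2-SVP, 12.9 kcal/mol at ωB97M-V/def2-TZVP: this step's barrier moves by -1.5 kcal/mol between the two. Its class, 212 steps computed alike, has a median of -1.7 kcal/mol for that change, with eight of ten from -2.6 kcal/mol to -1.3 kcal/mol: this step lies inside that span. For a next step of this class computed alike: add the class's median to the barrier at B3LYP-D3(BJ)/def2-SVP and allow for 0.9 kcal/mol: so near the sum came to the barrier at ωB97M-V/def2-TZVP in eight of ten or more of these steps. This step's own sum, 12.7 kcal/mol, misses its barrier at ωB97M-V/def2-TZVP by 0.2 kcal/mol: within the allowance.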